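Let us start with what is drawn on the board. The diene is `F[C:8]([CH:4]=[CH2:7])=[CH2:3]`: fluorine sits on C8, an inner carbon, and the two ends, C3 and C7, are plain methylene groups. Its partner is `O=C/[CH:2]=[CH:1]/Cl`: the formyl group hangs on C2 and the chlorine on C1. In the product `O=C[C@@H:2]1[CH2:3][C:8](F)=[CH:4][CH2:7][C@H:1]1Cl` a six-membered ring has closed. C7-C1 forms and C3-C2 forms. C7-C4, C8-C3 and C1-C2 each drop to a single bond, while C4-C8 rises to a double bond. The reacting atoms form a ring of six at the transition state, and the approach we are looking at is exo with the enal s-cis.

What would one say with no computer at hand? The forecaster reasoned that fluorine pulls and gives back in about equal measure, so that the diene should be left roughly neutral. It thought the formyl group should make the alkene a good acceptor, and that the chlorine would add some further pull. It expected the exo approach to cost somewhat against the alternative, and it thought that the s-cis carbonyl should partly make up for that. For the reaction energy the forecaster argued that two pi bonds are traded for two sigma bonds, and that fluorine would sit comfortably on the new double bond.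

Now we need a convention: the level is ωB97M-V/def2-TZVP//B3LYP-D3(BJ)/def2-SVP in the gas phase and the energies are given in electronic energy, unless something else is named; a barrier is counted from the separated molecules. For this saddle point we write down a barrier in electronic energy above the separated molecules at ωB97M-V/def2-TZVP//B3LYP-D3(BJ)/def2-SVP in the gas phase that comes to 20.4 kcal/mol. On the height of the climb, the blind forecast of 17.0 kcal/mol for the barrier in electronic energy above the separated molecules at ωB97M-V/def2-TZVP//B3LYP-D3(BJ)/def2-SVP in the gas phase was 3.4 kcal/mol too low. Across the whole step the calculation gives a reaction energy in electronic energy between the separate, relaxed molecules of the two sides at ωB97M-V/def2-TZVP//B3LYP-D3(BJ)/def2-SVP in the gas phase that comes to -47.1 kcal/mol. The blind forecast of -38.0 kcal/mol for the reaction energy in electronic energy between the separate, relaxed molecules of the two sides at ωB97M-V/def2-TZVP//B3LYP-D3(BJ)/def2-SVP in the gas phase was 9.1 kcal/mol too high.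

From where do we count? The two partners can meet in a complex, and from that starting point we get a barrier in electronic energy above the complex of the two partners at ωB97M-V/def2-TZVP//B3LYP-D3(BJ)/def2-SVP in the gas phase that comes to 21.7 kcal/mol.

Next we keep the geometries and change the level: the barrier in electronic energy above the separated molecules in the gas phase, always with the saddle point and the minima on both sides as optimised at B3LYP-D3(BJ)/def2-SVP, comes to 13.5 kcal/mol at B3LYP-D3(BJ)/def2-SVP, 15.7 kcal/mol at M06-2X/6-31G(d), 11.6 kcal/mol at PBE0-D3(BJ)/def2-SVP and 20.4 kcal/mol at ωB97M-V/def2-TZVP. Against the geometry's own level, going from B3LYP-D3(BJ)/def2-SVP to M06-2X/6-31G(d)//B3LYP-D3(BJ)/def2-SVP, in electronic energy in the gas phase, raises the barrier, counted from the separated molecules, by 2.2 kcal/mol. Likewise, going from B3LYP-D3(BJ)/def2-SVP to PBE0-D3(BJ)/def2-SVP//B3LYP-D3(BJ)/def2-SVP, in electronic energy in the gas phase, lowers the barrier, counted from the separated molecules, by 1.9 kcal/mol.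

The medium comes at the end of our round. For one acetonitrile model, going from the gas phase to a conductor-like polarizable continuum model of acetonitrile at B3LYP-D3(BJ)/def2-SVP, in electronic energy, raises the barrier, counted from the separated molecules, by 1.1 kcal/mol. With the other, going from the gas phase to the SMD (solvation model based on density) continuum model of acetonitrile at B3LYP-D3(BJ)/def2-SVP, in electronic energy, moves the barrier, counted from the separated molecules, by 0.4 kcal/mol, which counts as about the same. For toluene, going from the gas phase to a conductor-like polarizable continuum model of toluene at B3LYP-D3(BJ)/def2-SVP, in electronic energy, moves the barrier, counted from the separated molecules, by 0.6 kcal/mol, which counts as about the same, and going from the gas phase to the SMD (solvation model based on density) continuum model of toluene at B3LYP-D3(BJ)/def2-SVP, in electronic energy, moves the barrier, counted from the separated molecules, by 0.2 kcal/mol, which counts as about the same.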